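The alkene `C[C:6](C)=[CH:7]C(=O)C(F)(F)F` has two different ends: C6 bears two methyl groups, while C7 bears one hydrogen and the trifluoroacetyl group, whose carbonyl carbon is bonded directly to C7. Its partner, nitrous oxide `[N-:8]=[N+:2]=[O:5]`, is a chain of three atoms with N2 in the centre, N8 at one end and O5 at the other. Each end of this chain can bond to an alkene carbon, so a five-membered ring results, and two pairings are possible. One pairing, the trifluoroacetyl-bearing carbon at oxygen path, is drawn as `[N-:8]=[N+:2]=[O:5].C[C:6](C)=[CH:7]C(=O)C(F)(F)F>>C[C:6]1(C)[N:8]=[N:2][O:5][C@H:7]1C(=O)C(F)(F)F`; here O5-C7 and N8-C6 form. The other pairing, the trifluoroacetyl-bearing carbon at nitrogen path, is drawn as `[N-:8]=[N+:2]=[O:5].C[C:6](C)=[CH:7]C(=O)C(F)(F)F>>C[C:6]1(C)[O:5][N:2]=[N:8][C@@H:7]1C(=O)C(F)(F)F`; here O5-C6 and N8-C7 form. On both paths the carbon-carbon double bond between C6 and C7 drops to a single bond, and O5-N2 drops to a single bond.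

The forecaster reasoned that the trifluoroacetyl group would polarise the alkene strongly. It mistook C7 for the electron-poor carbon, which in this alkene is C6, but still reasoned that C6 would be the site where a nucleophile would add. The forecaster thought that the productive interaction would be that of the dipole's filled orbital with the alkene's empty orbital. It assumed that this filled orbital should sit mainly on N8 and that O5 should be the electrophilic end, which is probably mistaken: in the usual picture of nitrous oxide, that orbital is larger on the oxygen and the terminal nitrogen is the electrophilic end. On the forecaster's premise, matching the ends should place N8 on C6 and O5 on C7. The forecaster argued that the opposite pairing would develop its charges in unsuited places. The forecaster expected that the trifluoroacetyl-bearing carbon at oxygen path would have the lower barrier, and that the other path would lie above it by a definite gap.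

Unless something else is named, barriers are counted from the separated molecules and given in electronic energy, in the gas phase, at ωB97M-V/def2-TZVP//B3LYP-D3(BJ)/def2-SVP. The blind forecast that the trifluoroacetyl-bearing carbon at oxygen path would have the lower barrier does not hold: the barrier in electronic energy above the separated molecules at ωB97M-V/def2-TZVP//B3LYP-D3(BJ)/def2-SVP in the gas phase on the trifluoroacetyl-bearing carbon at nitrogen path, 29.0 kcal/mol, is lower than that on the trifluoroacetyl-bearing carbon at oxygen path, 33.2 kcal/mol. On the size of the gap, the blind forecast of 3.0 kcal/mol for the gap by which the trifluoroacetyl-bearing carbon at oxygen path would lie below the other, both barriers taken in electronic energy above the separated molecules at ωB97M-V/def2-TZVP//B3LYP-D3(BJ)/def2-SVP in the gas phase, came out 7.2 kcal/mol too large.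

The two transition states can now be followed bond by bond. By bond order is meant the Wiberg bond order in the IAO basis, by charge the IAO charge, at B3LYP-D3(BJ)/def2-SVP. On each path the reacting atoms form a ring of five atoms, and the non-reacting carbonyl group on C7 stands s-cis.

Take the path with O5 on C7. O5-C7 has covered 35% of the way to its product bond order at the transition state of the trifluoroacetyl-bearing carbon at oxygen path, and N8-C6 has covered 53% of the way to its product bond order. Between these two bonds, at the transition state of the trifluoroacetyl-bearing carbon at oxygen path, O5-C7 is less advanced than N8-C6. The two ends of the dipole carry -0.26 e on O5 at the transition state of the trifluoroacetyl-bearing carbon at oxygen path and -0.16 e on N8. The alkene carbons carry -0.14 e on C7 and 0.09 e on C6.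

Now take the path with O5 on C6. O5-C6 has covered 43% of the way to its product bond order at the transition state of the trifluoroacetyl-bearing carbon at nitrogen path, and N8-C7 has covered 44% of the way to its product bond order. For this pair of bonds, N8-C7 and O5-C6 are about equally far along at the transition state of the trifluoroacetyl-bearing carbon at nitrogen path. The ends of the dipole carry -0.28 e on O5 at the transition state of the trifluoroacetyl-bearing carbon at nitrogen path and -0.14 e on N8. The alkene carbons carry 0.16 e on C6 and -0.21 e on C7.

Between the two barriers, the barrier in electronic energy above the separated molecules at ωB97M-V/def2-TZVP//B3LYP-D3(BJ)/def2-SVP in the gas phase of the trifluoroacetyl-bearing carbon at nitrogen path lies 4.2 kcal/mol below that of the trifluoroacetyl-bearing carbon at oxygen path. The trifluoroacetyl-bearing carbon at nitrogen path is favoured over the trifluoroacetyl-bearing carbon at oxygen path, of the paths computed. As to the place of each saddle point along its path, the transition state is central in both paths.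

The two ring products are `C[C:6]1(C)[N:8]=[N:2][O:5][C@H:7]1C(=O)C(F)(F)F` and `C[C:6]1(C)[O:5][N:2]=[N:8][C@@H:7]1C(=O)C(F)(F)F`, with O5 bonded to C7 in the former and to C6 in the latter. For the step from the reactants to these rings, the reaction energy in electronic energy between the separate, relaxed molecules of the two sides at ωB97M-V/def2-TZVP//B3LYP-D3(BJ)/def2-SVP in the gas phase on the trifluoroacetyl-bearing carbon at oxygen path, -6.2 kcal/mol, and that on the trifluoroacetyl-bearing carbon at nitrogen path, -5.6 kcal/mol, are about the same. A second comparison of the two paths uses the energies of the method behind the geometries, and there the barrier in electronic energy above the separated molecules at B3LYP-D3(BJ)/def2-SVP in the gas phase on the trifluoroacetyl-bearing carbon at oxygen path, 28.4 kcal/mol, is higher than that on the trifluoroacetyl-bearing carbon at nitrogen path, 24.9 kcal/mol.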